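The forecaster in this case could see the structures, the bonds that change, the level, the medium and the question put to it; it could see no number from the calculation. The step, with labels on the reacting atoms, is `O=[N+]([O-])c1cccc([C:8](=O)[O:7][N-:4][C:6](=O)[CH3:2])c1>>O=[C:6]=[N:4][CH3:2].O=[N+]([O-])c1cccc([C:8](=O)[O-:7])c1`. The step drawn here, read from left to right, is a Lossen rearrangement of an O-acyl hydroxamate anion to an isocyanate and a carboxylate ion.

The reactant is an anion with its formal negative charge on N4. N4 is bonded to O7 and to the carbonyl carbon C6, and C6 bears the methyl carbon C2. O7 is in turn bonded to C8, the carbonyl carbon of a benzoate whose ring carries a nitro group in the meta position. Three bonds are marked on the drawing: C2-N4 forms, C2-C6 breaks and N4-O7 breaks. The methyl carbon thus moves from C6 to N4, the oxygen leaves with the aryl carbonyl group as a carboxylate, and C6 and N4 remain joined in the isocyanate.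

From these structures the forecaster reasoned that the nitro group would make the benzoate a good leaving group. It reasoned that this would lower the cost of stretching N4-O7. It judged that a methyl group would stabilise a partial positive charge poorly, and that the shift would add a real cost of its own. Its estimate of the barrier would rest on these two influences. For the geometry the forecaster pictured the methyl carbon bridging C6 and N4 in a triangular arrangement. C2-C6 should then be stretched only modestly at the transition state, since the methyl group would be bound to both atoms. N4-O7 should be considerably lengthened with the departure of the carboxylate. The transition state should be central, since bond breaking and bond forming should be comparably advanced.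

The calculation locates the saddle point of this step, with a single imaginary frequency of 536i cm-1. Take first the bond that ties the methyl carbon to the carbonyl carbon. The optimised structures have C2-C6 at 1.52 Å at the reactant end of the path and C2-C6 at 1.71 Å at the transition state. The forecast of 1.85 Å for C2-C6 was 0.14 Å too long, which counts as a hit.

The nitrogen-oxygen bond comes next. Here the computed geometry shows N4-O7 at 1.46 Å at the reactant end of the path and N4-O7 at 2.18 Å at the transition state. The forecast of 1.95 Å for N4-O7 was 0.23 Å too short.

The third distance belongs to the bond that forms. The migrating carbon is found with C2-N4 at 2.02 Å, and the finished isocyanate with C2-N4 at 1.43 Å at the product end of the path.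

Bond orders take the description further. Bond orders are Wiberg bond orders in the IAO basis and charges are IAO charges, at B3LYP-D3(BJ)/ma-def2-SVP (with p functions on hydrogen). The three bonds that form or break appear as C2-N4 with a bond order of 0.34 at the transition state, C2-C6 with a bond order of 0.59 and N4-O7 with a bond order of 0.22. Beside them stand C6-N4 with a bond order of 1.72 and O7-C8 with a bond order of 1.40.

How far has each bond travelled between the two ends? C2-N4 has covered 32% of the way to its product bond order, C2-C6 has covered 40% of the way to its product bond order and N4-O7 has covered 75% of the way to its product bond order. Bond breaking at N4-O7 is thus further ahead of bond forming than the forecaster expected. The three forming and breaking bonds have made 49% of their change in bond order on average. The blind forecast that the transition state would be central holds: the transition state is central.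

The sequence of events remains to be described. Along the path the bonds change in one stage, with a synchronicity of 0.74 at the transition state. Along the path N4-O7 changes before C2-C6, and along the path C2-N4 lags behind N4-O7. The motion across the saddle point can also be apportioned. N4-O7 makes up 46% of the stretching of the three forming and breaking bonds in the imaginary mode, C2-N4 makes up 30% of the stretching of the three forming and breaking bonds in the imaginary mode and C2-C6 makes up 24% of the stretching of the three forming and breaking bonds in the imaginary mode.

Charges at the two atoms of the breaking bond complete the description of the structures. For the oxygen the calculation places -0.27 e on O7 at the reactant end of the path and -0.58 e on O7 at the transition state. On the nitrogen side stand -0.41 e on N4 at the reactant end of the path and -0.29 e on N4 at the transition state.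

What remains is the energy of the step. Barriers are counted from the minimum at the reactant end of the path; unless something else is named they are given in electronic energy with zero-point energy, in a conductor-like polarizable continuum model of water, at ωB97M-V/def2-TZVP//B3LYP-D3(BJ)/ma-def2-SVP (with p functions on hydrogen); the geometries were optimised in that medium too. The step as a whole carries a -34.3 kcal/mol reaction energy in electronic energy with zero-point energy between the minima at the two ends of the path at ωB97M-V/def2-TZVP//B3LYP-D3(BJ)/ma-def2-SVP (with p functions on hydrogen) in a conductor-like polarizable continuum model of water. One check concerns the medium. Going from the gas phase to a conductor-like polarizable continuum model of water at B3LYP-D3(BJ)/ma-def2-SVP (with p functions on hydrogen), both on the geometries optimised in a conductor-like polarizable continuum model of water, in electronic energy, moves the barrier, counted from the reactant at its lowest located minimum, by 0.8 kcal/mol, which counts as about the same. The barrier itself comes at the end of this account. Keeping the structures of the saddle point and of the minima on both sides as B3LYP-D3(BJ)/ma-def2-SVP (with p functions on hydrogen) gave them, the barrier in electronic energy with zero-point energy above the minimum at the reactant end of the path in a conductor-like polarizable continuum model of water is 23.6 kcal/mol at B3LYP-D3(BJ)/ma-def2-SVP (with p functions on hydrogen), 25.8 kcal/mol at M06-2X/def2-TZVP, 24.4 kcal/mol at PBE0-D3(BJ)/def2-TZVP, 24.6 kcal/mol at ωB97X-D/def2-TZVP and 24.9 kcal/mol at ωB97M-V/def2-TZVP. The blind forecast of 21.0 kcal/mol for the barrier in electronic energy with zero-point energy above the minimum at the reactant end of the path at ωB97M-V/def2-TZVP//B3LYP-D3(BJ)/ma-def2-SVP (with p functions on hydrogen) in a conductor-like polarizable continuum model of water was 3.9 kcal/mol too low.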